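On seeing `c1ccc([C:4]#[N+:8][S-:1])cc1.C=CC[CH:3]=[CH2:7]>>C=CC[C@H:3]1[C:4](c2ccccc2)=[N:8][S:1][CH2:7]1` the forecaster thought of the left-hand molecule as a high-energy and weakly bound species. Let us take the drawing apart at the board before we follow that thought any further. The step drawn here, read from left to right, is a 1,3-dipolar cycloaddition of a nitrile sulfide to an alkene. Partner A is `[S-:1][N+:8]#[C:4]c1ccccc1`, which bears S1, C4 and N8, and partner B is `C=CC[CH:3]=[CH2:7]`, which bears C3 and C7. Reading the drawing, we see two bonds form, C4-C3 and S1-C7. C3-C7 drops to a single bond in the same step, and C4-N8 drops from a triple to a double bond. The product carries a five-membered ring, with the phenyl group on one of its carbons. The second double bond of partner B stands on both sides of the arrow, as part of an allyl group on C3.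

Now back to the forecaster, who has only these structures to go on. The forecaster reasoned that the phenyl group on C4 would stabilise partner A somewhat. It reasoned that forming two sigma bonds from so energetic a molecule would make the addition strongly downhill. The forecaster guessed a figure for the barrier from this image of a neutral alkene meeting a high-energy partner. The forecaster thought C4 electrophilic and C3 the more substituted alkene carbon, and it expected C4-C3 to be the more developed bond at the transition state. The forecaster pictured S1 as large and soft, and it expected S1-C7 to stay considerably longer. With both forming bonds still stretched and the addition so strongly downhill, the transition state should lie early on the path.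

We turn from the structures to the calculation and begin with the energy. Unless something else is named, an energy here is an electronic energy at ωB97M-V/def2-TZVP on geometries from B3LYP-D3(BJ)/def2-SVP in the gas phase and a barrier is counted from the separated molecules. How high is the climb to the saddle point? On the geometries optimised at B3LYP-D3(BJ)/def2-SVP, the saddle point's and those of the minima on both sides, the barrier in electronic energy above the separated molecules in the gas phase comes to 4.9 kcal/mol at B3LYP-D3(BJ)/def2-SVP, 17.1 kcal/mol at B3LYP/6-31G(d), 9.4 kcal/mol at M06-2X/6-311+G(d,p), 11.3 kcal/mol at ωB97X-D/def2-TZVP and 9.4 kcal/mol at ωB97M-V/def2-TZVP. The blind forecast of 9.5 kcal/mol for the barrier in electronic energy above the separated molecules at ωB97M-V/def2-TZVP//B3LYP-D3(BJ)/def2-SVP in the gas phase came out 0.1 kcal/mol too high, which counts as a hit.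

And what separates the two sides of the arrow? We write down a reaction energy of -52.8 kcal/mol in electronic energy between the separate, relaxed molecules of the two sides at ωB97M-V/def2-TZVP//B3LYP-D3(BJ)/def2-SVP in the gas phase. What does reaching the saddle point cost each molecule? The electronic distortion energy of partner A at B3LYP-D3(BJ)/def2-SVP in the gas phase, 15.8 kcal/mol, is larger than that of partner B, 7.5 kcal/mol. Set against those two costs we have an electronic interaction energy of -18.3 kcal/mol between the two distorted partners at the transition state at B3LYP-D3(BJ)/def2-SVP in the gas phase. Which pair of frontier orbitals stands closer? The gap from the HOMO of partner A to the LUMO of partner B at B3LYP-D3(BJ)/def2-SVP, 5.9 eV, is larger than the gap from the HOMO of partner B to the LUMO of partner A at B3LYP-D3(BJ)/def2-SVP, 5.1 eV.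

We move the marker to the geometry of the saddle point and look at the carbon-carbon contact. The optimised structure has C4-C3 measuring 2.27 Å at the transition state. The forecast of 2.22 Å for C4-C3 came out 0.05 Å too short, which counts as a hit. Now the sulfur end of the new ring. Here the calculation has S1-C7 measuring 2.70 Å. The forecast of 2.60 Å for S1-C7 came out 0.10 Å too short, which counts as a hit. For scale we note C4-C3 measuring 1.53 Å at the product end of the path and S1-C7 measuring 1.85 Å.

Now the electrons, with one convention up front: the charges are IAO charges and the bond orders are of Wiberg's kind, in the IAO basis, at B3LYP-D3(BJ)/def2-SVP. Has charge passed between the molecules? The saddle point carries a net charge of 0.02 e on partner A at the transition state and a net charge of -0.02 e on partner B at the transition state. The sulfur atom we can follow by itself. Along the path we read a charge of -0.11 e on S1 at the reactant end of the path, and next a charge of 0.04 e on S1 at the transition state.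

How far have the bonds come at the saddle point? The bond order of C4-C3 at the transition state, 0.28, and that of S1-C7, 0.27, are about the same. The two multiple bonds of the drawing stand at C4-N8 with a bond order of 2.12 at the transition state and C3-C7 with a bond order of 1.65. On the scale from reactants to product, C4-C3 has made 29% of its change in bond order, and S1-C7 has made 28% of its change in bond order. C4-C3 and S1-C7 are about equally far along at the transition state, with a synchronicity of 0.99 at the transition state. We come to the shape of the path: the path runs in one stage. Put the two new bonds on one line: on average the two forming bonds stand at 28% of their change in bond order at the transition state. Where on the path does that place the saddle point? The blind forecast that the transition state would be early holds: the transition state is early.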